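Let us put the step on the board: `C[C:4]#[N+:6][CH2-:1].C/[CH:3]=[CH:9]\CC#N>>C[C:4]1=[N:6][CH2:1][C@@H:9](CC#N)[C@H:3]1C`.

Two bonds have to be made, C4-C3 and C1-C9, and the drawing marks no bond as broken outright. C3-C9 drops to a single bond, and C4-N6 drops from a triple to a double bond. On the left, C4 carries a methyl group and C1 is a methylene end attached to N6. On the alkene, C3 carries a methyl group and C9 carries a cyanomethyl group, whose cyano group stays as drawn. Closing both new bonds gives a five-membered ring made of C4, N6, C1, C9 and C3.

The step drawn here, read from left to right, is a 1,3-dipolar cycloaddition of a nitrile ylide to an alkene.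

The saddle point and the minima on both sides were optimised at B3LYP-D3(BJ)/def2-SVP, and every other level we look at today is a single point on those structures. So we have two questions on the board. How high is the saddle point above the two separated reactants, and how far does that number differ from one level to another? We can ask the same of the energy between the two ends of the step.

The level is B3LYP-D3(BJ)/def2-SVP in the gas phase, the energies are given in electronic energy and a barrier is counted from the separated molecules, unless something else is named. Our starting entry on the board is a barrier of 2.0 kcal/mol at B3LYP-D3(BJ)/def2-SVP in the gas phase, in electronic energy, above the separated molecules. For the two ends of the step, we write down a reaction energy of -72.0 kcal/mol at B3LYP-D3(BJ)/def2-SVP in the gas phase, in electronic energy, between the separate, relaxed molecules of the two sides.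

Now we leave the structures alone and take the next level. The saddle point here comes with a barrier of 9.9 kcal/mol at B3LYP/6-31G(d)//B3LYP-D3(BJ)/def2-SVP in the gas phase, in electronic energy, above the separated molecules. Set against B3LYP-D3(BJ)/def2-SVP, B3LYP/6-31G(d)//B3LYP-D3(BJ)/def2-SVP raises the barrier, counted from the separated molecules, by 7.9 kcal/mol; both barriers are in electronic energy in the gas phase. Between reactants and ring, this single point gives a reaction energy of -67.2 kcal/mol at B3LYP/6-31G(d)//B3LYP-D3(BJ)/def2-SVP in the gas phase, in electronic energy, between the separate, relaxed molecules of the two sides.

Two levels remain, and we give each the same three entries.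

The entry for the saddle point is a barrier of 4.2 kcal/mol at ωB97X-D/def2-SVP//B3LYP-D3(BJ)/def2-SVP in the gas phase, in electronic energy, above the separated molecules. Set against B3LYP-D3(BJ)/def2-SVP, ωB97X-D/def2-SVP//B3LYP-D3(BJ)/def2-SVP raises the barrier, counted from the separated molecules, by 2.2 kcal/mol; both barriers are in electronic energy in the gas phase. For the ends of the step, we note a reaction energy of -81.5 kcal/mol at ωB97X-D/def2-SVP//B3LYP-D3(BJ)/def2-SVP in the gas phase, in electronic energy, between the separate, relaxed molecules of the two sides.

The last column on the board opens with a barrier of 5.2 kcal/mol at ωB97X-D/6-311+G(d,p)//B3LYP-D3(BJ)/def2-SVP in the gas phase, in electronic energy, above the separated molecules. Set against B3LYP-D3(BJ)/def2-SVP, ωB97X-D/6-311+G(d,p)//B3LYP-D3(BJ)/def2-SVP raises the barrier, counted from the separated molecules, by 3.2 kcal/mol; both barriers are in electronic energy in the gas phase. Its entry for the ends of the step is a reaction energy of -79.5 kcal/mol at ωB97X-D/6-311+G(d,p)//B3LYP-D3(BJ)/def2-SVP in the gas phase, in electronic energy, between the separate, relaxed molecules of the two sides.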